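The forecaster in this case could see the drawn structures and which bonds change, and it could see nothing of the calculation: no energy, no distance, no bond order. The step as drawn is `Br/[C:2]([CH:6]=[CH2:11])=[CH:7]/[CH:8]=[CH:3]\[CH3:1]>>Br[C:2](=[CH:6]/[CH3:11])/[CH:7]=[CH:8]\[CH:3]=[CH2:1]`. The step drawn here, read from left to right, is a [1,7]-sigmatropic hydrogen shift.

The structures alone say a good deal. Seven carbons stand in a row, C1, C3, C8, C7, C2, C6 and C11, and the bromine sits on C2 on both sides of the arrow. In the reactant C1 is a methyl carbon and C11 a terminal methylene carbon; in the product these two have exchanged roles. The hydrogen H1 is the atom that moves: the H1-C1 bond breaks and the H1-C11 bond forms. The drawing then demands a shift of the double bonds along the row. C1-C3, C8-C7 and C2-C6 each rise to a double bond, while C3-C8, C7-C2 and C6-C11 each drop to a single bond.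

From these structures the forecaster reasoned toward a transition state and a barrier. The forecaster pictured the chain coiling into a helix. That helix would deliver the hydrogen from one face of the pi system at one end to the opposite face at the other. The forecaster judged the bromine to be a spectator that would do little to the delocalized transition state. The forecaster argued that the two sides would be essentially alike in skeleton, and that the reaction energy should lie close to zero. From there it reasoned that the transition state should be central, with the hydrogen roughly midway between C1 and C11. Both partial bonds to H1 should be stretched to much the same length, with H1-C1 perhaps slightly the longer. The forecaster thought that the long chain would relieve the geometric demand of the shift, and that this should keep the barrier accessible.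

The saddle point of the calculation has a single imaginary frequency of 1466i cm-1. The path has a single stage.

Take the bond that breaks. The path opens with H1-C1 at 1.11 Å at the reactant end of the path, and the saddle point has H1-C1 at 1.37 Å at the transition state. The forecast of 1.43 Å for H1-C1 was 0.06 Å too long, which counts as a hit.

The bond that forms finishes with H1-C11 at 1.11 Å at the product end of the path, and the saddle point has H1-C11 at 1.37 Å at the transition state. The forecast of 1.41 Å for H1-C11 was 0.04 Å too long, which counts as a hit.

Next come the bond orders. By bond order is meant the Wiberg bond order in the IAO basis, by charge the IAO charge, at B3LYP-D3(BJ)/def2-SVP. At the saddle point the two bonds to the moving hydrogen show a bond order of 0.46 for H1-C1 at the transition state and a bond order of 0.45 for H1-C11. Along the carbon row the saddle point has a bond order of 1.37 for C1-C3, a bond order of 1.42 for C8-C7 and a bond order of 1.44 for C2-C6. The remaining bonds of the row stand at a bond order of 1.45 for C3-C8, a bond order of 1.40 for C7-C2 and a bond order of 1.36 for C6-C11.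

How far have the two bonds to hydrogen come? H1-C1 stands at 52% of its change in bond order, and H1-C11 stands at 48% of its change in bond order. The two forming and breaking bonds have made 50% of their change in bond order on average. Turning to the motion across the saddle, H1-C1 makes up 50% of the stretching of the two forming and breaking bonds in the imaginary mode, and H1-C11 makes up 50% of the stretching of the two forming and breaking bonds in the imaginary mode. The blind forecast that the transition state would be central holds: the saddle point is central. At the transition state, H1-C1 and H1-C11 are about equally far along.

Charges are best set beside their values in the reactant. The moving hydrogen has a charge of 0.14 e on H1 at the reactant end of the path and a charge of 0.16 e on H1 at the transition state. The carbon that gives it up has a charge of -0.39 e on C1 at the reactant end of the path and a charge of -0.33 e on C1 at the transition state. The carbon that receives it has a charge of -0.27 e on C11 at the reactant end of the path and a charge of -0.33 e on C11 at the transition state.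

There remains the energy of the step. Barriers are counted from the reactant at its lowest located minimum; unless something else is named they are given in electronic energy, in the gas phase, at ωB97X-D/def2-TZVP//B3LYP-D3(BJ)/def2-SVP. For the overall balance the calculation finds a reaction energy in electronic energy between the separate, relaxed molecules of the two sides at ωB97X-D/def2-TZVP//B3LYP-D3(BJ)/def2-SVP in the gas phase that comes to 0.2 kcal/mol. For the climb to the saddle point it has a barrier in electronic energy above the reactant at its lowest located minimum at ωB97X-D/def2-TZVP//B3LYP-D3(BJ)/def2-SVP in the gas phase that comes to 26.5 kcal/mol. The blind forecast of 23.0 kcal/mol for the barrier in electronic energy above the reactant at its lowest located minimum at ωB97X-D/def2-TZVP//B3LYP-D3(BJ)/def2-SVP in the gas phase was 3.5 kcal/mol too low.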